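What could the forecaster see, and what not? It saw the two drawn structures, `C[C:8](C)([C:6]#[N:5])CO` and `[C-]#[N+]C(C)(C)CO`, the list of bonds that change, and the question. It saw no number of the calculation.

I start where it started, with the drawing. C8 carries two methyl groups, a hydroxymethyl group and the cyano group. C8-C6 breaks. C8-N5 forms. The cyano unit stays joined to itself on both sides of the arrow. So C8, C6 and N5 make a ring of three atoms at the transition state.

Now the forecaster's reasoning, step by step. The forecaster pictured C8 bridging the cyano unit, weakly bound to both of its ends. It reasoned that C8 would look like an incipient cation held against a cyanide anion. The forecaster thought that the three carbon groups on C8 would stabilise that cationic character, so both partial bonds should be able to stretch. The forecaster held that the nitrile would be the more stable isomer. It reasoned that the barrier should include this energy difference on top of the cost of breaking the bond and bridging. The forecaster inferred that the transition state would lie late. It expected C8-N5 to be the shorter of the two partial bonds there.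

I move on to the geometry. At the ends of the path the calculation gives C8-C6 measuring 1.47 Å at the reactant end of the path and C8-N5 measuring 1.43 Å at the product end of the path. At the saddle point it gives C8-N5 at 1.98 Å and C8-C6 at 1.92 Å at the transition state. So the guess that C8-N5 would be the shorter partial bond does not hold at this saddle point. The mode that crosses it has a single imaginary frequency of 426i cm-1.

How far have the bonds gone? A convention comes here: bond orders are Wiberg bond orders in the IAO basis and charges are IAO charges, at B3LYP-D3(BJ)/def2-SVP. The calculation gives a bond order of 0.38 for C8-N5 at the transition state and a bond order of 0.44 for C8-C6. On the average progress, the two forming and breaking bonds have made 48% of their change in bond order on average. On the course of the path, along the path the bonds change in one stage.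

What of the cation picture? For C8 the calculation gives a charge of 0.01 e on C8 at the reactant end of the path and then a charge of 0.18 e on C8 at the transition state. For C6 it gives a charge of 0.12 e on C6 at the reactant end of the path and then a charge of -0.13 e on C6 at the transition state.

Now I need energies, and their convention: the level is ωB97M-V/def2-TZVP//B3LYP-D3(BJ)/def2-SVP in the gas phase and the energies are given in electronic energy, unless something else is named; a barrier is counted from the minimum at the reactant end of the path. The calculation gives a 58.0 kcal/mol barrier in electronic energy above the minimum at the reactant end of the path at ωB97M-V/def2-TZVP//B3LYP-D3(BJ)/def2-SVP in the gas phase. For the step as a whole it gives a reaction energy of 17.7 kcal/mol in electronic energy between the minima at the two ends of the path at ωB97M-V/def2-TZVP//B3LYP-D3(BJ)/def2-SVP in the gas phase.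

I take the guesses one by one. On the height of the climb, the blind forecast of 57.0 kcal/mol for the barrier in electronic energy above the minimum at the reactant end of the path at ωB97M-V/def2-TZVP//B3LYP-D3(BJ)/def2-SVP in the gas phase came out 1.0 kcal/mol too low, which counts as a hit. On the forming bond, the blind forecast of 2.05 Å for C8-N5 at the transition state came out 0.07 Å too long, which counts as a hit. On the breaking bond, the forecast of 2.15 Å for C8-C6 came out 0.23 Å too long. On where the saddle point lies along the path, the blind forecast that the transition state would be late does not hold: this is a central transition state.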